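The forecaster could see the two drawn structures, `[H]/N=[C:1](/N)[CH:7](C)[N:2]=[O:6]` and `[H]/N=C(N)\[N+]([O-])=C\C`, together with the list of bonds that change. It could see no energy, no distance and no bond order from any calculation.

What do the structures themselves say? In the reactant C7 carries a methyl group, the amidine carbon C1 and the nitroso nitrogen N2. In the product C1 sits on N2. C7-C1 breaks and C1-N2 forms. The drawn N2-O6 bond drops to a single bond, and the drawn C7-N2 bond rises to a double bond. The reacting atoms C1, C7 and N2 form a ring of three atoms at the transition state.

How did the forecast get from there to a geometry? The forecaster reasoned that C1 would have to bridge C7 and N2 at once. It reasoned that this bridge should keep the two partial bonds alike in length. The product was thought to be the more stable end, which should push the saddle point a little toward the reactant side. The forecaster concluded that the constraint of the bridge would outweigh this, so it guessed a central transition state.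

How did it reach a barrier? The forecaster thought the amidine carbon should migrate more readily than a plain alkyl carbon, since its two nitrogens could spread charge. The forecaster argued that a bridging carbon would be poorly bonded to both partners. It thought the amidine group would have to turn partly out of conjugation in order to bridge. The climb for a neutral molecule was expected to be costly for these reasons.

Where does the forming bond stand at the saddle point? The optimised structure has C1-N2 at 1.87 Å at the transition state, on the way to C1-N2 at 1.50 Å at the product end of the path. On this distance, the blind forecast of 1.95 Å for C1-N2 at the transition state is 0.08 Å longer than the calculated value and counts as a hit.

Where does the breaking bond stand? It starts with C7-C1 at 1.54 Å at the reactant end of the path, and the saddle point shows C7-C1 at 2.05 Å at the transition state. The forecast of 1.85 Å for C7-C1 is 0.20 Å shorter than the calculated value.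

How far have the two bonds come in bond order? A word on terms: by bond order is meant the Wiberg bond order in the IAO basis, by charge the IAO charge, at B3LYP-D3(BJ)/def2-SVP. In the calculation C1-N2 has made 43% of its change in bond order at the transition state, and C7-C1 has made 63% of its change in bond order. Computed over both, on average the two forming and breaking bonds stand at 53% of their change in bond order. As to where the saddle point lies along the path, the blind forecast that the transition state would be central holds: the transition state is central.

How high is the climb? The convention comes beforehand: unless something else is named, an energy here is an electronic energy at M06-2X/def2-TZVP on geometries from B3LYP-D3(BJ)/def2-SVP in the gas phase, and a barrier is counted from the minimum at the reactant end of the path. The calculation finds a barrier of 42.0 kcal/mol in electronic energy above the minimum at the reactant end of the path at M06-2X/def2-TZVP//B3LYP-D3(BJ)/def2-SVP in the gas phase. For that height, the blind forecast of 44.0 kcal/mol for the barrier in electronic energy above the minimum at the reactant end of the path at M06-2X/def2-TZVP//B3LYP-D3(BJ)/def2-SVP in the gas phase lies 2.0 kcal/mol over the calculated value and counts as a hit.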